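What sits on the reacting atoms? In ammonia borane, `[BH3-:3][NH3+:6]`, boron B3 carries three hydrogens, one of them H3, and a formal negative charge. Nitrogen N6, bonded to B3, carries three hydrogens, one of them H6, and a formal positive charge. In the aldehyde `COc1ccc(C[CH:8]=[O:7])cc1`, carbon C8 has a double bond to O7, one hydrogen and a methylene group. That methylene group links C8 to a benzene ring with a methoxy group in the para position.

Which hydrogen goes where? The step as drawn is `[BH3-:3][NH3+:6].COc1ccc(C[CH:8]=[O:7])cc1>>[BH2:3][NH2:6].COc1ccc(C[CH2:8][OH:7])cc1`. The hydrogen on boron, H3, passes to the aldehyde carbon C8, and the hydrogen on nitrogen, H6, passes to the oxygen O7. So B3-H3 breaks and H3-C8 forms, H6-N6 breaks and H6-O7 forms, and C8-O7 drops to a single bond.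

What stands on each side of the arrow once the hydrogens have moved? C8 now carries two hydrogens, the original one and the former H3, along with the methylene group and O7, and O7 carries the former H6: `COc1ccc(CCO)cc1` is an alcohol. The methylene group, the ring and the methoxy group stand on no bond that changes. The other product, `[BH2:3][NH2:6]`, keeps B3 bonded to N6; each of these atoms has two hydrogens left, and neither bears a formal charge as drawn.

Do these changes need several steps? The reaction as drawn is one step with one transition state, and every change named above belongs to it. Both hydrogens travel in the same step. The two reactants meet in a complex at the near end of the path.

How high is the saddle point above that complex? Energies are electronic, at B3LYP-D3(BJ)/def2-SVP; the barrier is counted from the complex of the two partners; each number in a solvent rests on single points at the gas-phase geometries and is set against the gas phase; 0.5 kcal/mol or less counts as about the same. The calculation gives a barrier of 10.0 kcal/mol in the gas phase.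

In the conductor-like model acetonitrile raises the barrier by 4.6 kcal/mol and toluene raises it by 2.5 kcal/mol. In SMD acetonitrile raises the barrier by 6.2 kcal/mol and toluene raises it by 2.9 kcal/mol. For acetonitrile SMD leaves the barrier 1.6 kcal/mol above the conductor-like model's, the larger of the two gaps between the models.

By charge is meant the IAO charge. The named atoms are B3, N6, H6 and H3 of ammonia borane and C8 and O7 of the aldehyde: B3-H3 and H6-N6 break, H3-C8 and H6-O7 form, and C8-O7 drops to a single bond. The named atoms bear 0.11 e less charge, whatever its sign, at the transition state than at the reactant end of the path. Of every 100 steps computed alike whose named atoms bear over 0.10 e less charge, signs aside, at the transition state, acetonitrile in the conductor-like model lowers the barrier in 30, leaves it about the same in 35 and raises it in 35: this step is one of the 35 with the higher barrier; in SMD acetonitrile raises this step's barrier.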